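What the forecaster had to work with were the drawn structures, the list of bonds that change and the setting of the calculation; no length, bond order or energy was available to it. The reaction reads `[H]/N=[CH:7]/C.[H]/N=[C:4](C)/[N:5]=[N:9]\[H]>>[H]/N=[C:7](C)\[C:4](C)=N\[H].[H][H].[N:9]#[N:5]`. One reactant, `[H]/N=[CH:7]/C`, carries H7 and a methyl group on its imine carbon C7. The other, `[H]/N=[C:4](C)/[N:5]=[N:9]\[H]`, carries on its imine carbon C4 a methyl group and the nitrogen N5, which is doubly bonded to N9; N9 bears H9. Setting reactants beside products, C7-H7, C4-N5 and N9-H9 break, while H9-H7 and C4-C7 form. The products are the diimine `[H]/N=[C:7](C)\[C:4](C)=N\[H]`, dihydrogen and dinitrogen. The reacting atoms C7, H7, H9, N9, N5 and C4 make up a ring of six atoms at the transition state.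

The forecaster reasoned that the release of two very stable small molecules should give the reaction a large driving force. It reasoned further that the product would profit from conjugation between its two carbon-nitrogen double bonds. To the forecaster, this driving force should pull the fragmenting part of the transition state toward the reactant side. Against that, the forecaster argued that a strong bond from hydrogen to an imine carbon would have to be given up. It thought that two trigonal carbons would need to rehybridise to bond to each other. The forecaster judged that joining two hydrogens while a carbon-carbon bond forms should be orbitally awkward and should cost energy whatever the driving force. The methyl groups were expected to have little net effect. Weighing both sides, the forecaster concluded that the transition state would be central. It expected the new carbon-carbon contact to be still long there. It expected the bond from N9 to H9 to be stretched as H9 leans toward H7. The barrier was expected to reflect chiefly the cost of giving up the imine carbon's bond to hydrogen.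

The RGD1 data set reports no path followed from this saddle point at a DFT level; it assigned the saddle point to this reaction with a trained classifier. The saddle point and the energies are the set's: electronic energies at B3LYP-D3/TZVP in the gas phase, each side as the set optimised it, each molecule on its own. Ours, at B3LYP-D3(BJ)/def2-SVP on the set's geometries, are the bond orders (Wiberg, IAO basis) and the IAO charges.

The geometry of the saddle point comes before the energies. For the new carbon-carbon bond the optimised structure has a C4-C7 distance of 1.95 Å at the transition state, with a bond order of 0.47 for C4-C7. The forecast of 2.20 Å for C4-C7 came out 0.25 Å too long. The bond that C4 gives up shows a C4-N5 distance of 2.13 Å and a bond order of 0.34 for C4-N5. On the hydrogen side of the ring, the structure has an N9-H9 distance of 1.20 Å. On that length, the forecast of 1.32 Å for N9-H9 came out 0.12 Å too long, which counts as a hit. Further round the ring are a C7-H7 distance of 1.21 Å and an H9-H7 distance of 1.14 Å. Between the two nitrogens the analysis finds a bond order of 2.42 for N5-N9.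

How far has each bond come? Among the heavy-atom bonds, C4-N5 stands at 67% of its change in bond order, and C4-C7 stands at 49% of its change in bond order. For the three bonds to hydrogen, N9-H9 stands at 32% of its change in bond order, C7-H7 stands at 29% of its change in bond order, and H9-H7 stands at 19% of its change in bond order. At the transition state, N9-H9 and C7-H7 are about equally far along. At the transition state, H9-H7 is less advanced than C4-C7. Across the ring, on average the several forming and breaking bonds stand at 39% of their change in bond order at the transition state, and the spread among them is expressed by a synchronicity of 0.76 at the transition state. As to where the saddle point lies between the two sides, the blind forecast that the transition state would be central does not hold: the transition state is early.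

The energies remain. The data set has a -45.6 kcal/mol reaction energy for this step. The back reaction faces a reverse barrier of 99.2 kcal/mol above the separate products. In the forward direction the calculation gives a barrier above the separate reactants that comes to 53.6 kcal/mol. The blind forecast of 45.0 kcal/mol for the barrier came out 8.6 kcal/mol too low. A second calculation, at the more reliable ωB97M-V/def2-TZVP//B3LYP-D3(BJ)/def2-SVP and with each molecule at its lowest located minimum, gives this step a forward barrier of 67.7 kcal/mol.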